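`CS(=O)(=O)[N:4]=[N+:3]=[N-:7].COC(=O)C[C:2]#[CH:9]`

You asked: what happens to the barrier of this azide and alkyne cycloaddition when the group on N4 is changed from methylsulfonyl to cyanomethyl?

Good question, and the drawings come first. The methylsulfonyl member is `CS(=O)(=O)[N:4]=[N+:3]=[N-:7].COC(=O)C[C:2]#[CH:9]>>COC(=O)C[c:2]1[n:4](S(C)(=O)=O)[n:3][n:7][cH:9]1`. Its sulfur sits directly on N4, one of the reacting atoms. The cyanomethyl member is drawn as `N#CC[N:4]=[N+:3]=[N-:7].COC(=O)C[C:2]#[CH:9]>>COC(=O)C[c:2]1[n:4](CC#N)[n:3][n:7][cH:9]1`. There N4 carries a methylene, and the cyano group sits on that methylene. The alkyne is the same in both: C9 is its terminal carbon, and C2 carries the methylene of the ester side chain. Two bonds form, N4-C2 and N7-C9. Each product holds a five-membered ring of three nitrogens and two carbons.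

The forecaster reasoned that the cyanomethyl group would pull on the azide only through the saturated carbon. It expected the methylsulfonyl group to withdraw much more strongly from its place on N4 and to lower the unoccupied orbital of the azide. A smaller gap to the occupied orbital of the alkyne should then give a lower barrier for the methylsulfonyl member. The forecaster thought that the sulfonyl oxygens would come near the methylene on C2. It argued, probably mistakenly, that a strongly electron-poor azide would prefer to bond N4 to the terminal carbon C9; the usual orbital picture pairs C9 with the electrophilic end of such an azide, N7. Both the close approach of the oxygens and this supposed preference were expected to erode part of the electronic advantage along this path. The forecaster concluded that the methylsulfonyl member would have the lower barrier. The forecaster guessed a size for that gap as well.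

For all that follows, unless the sentence names something else, read every energy as electronic energy at ωB97M-V/def2-TZVP on geometries from B3LYP-D3(BJ)/def2-SVP in the gas phase and every barrier as measured from the separated molecules. On the two barriers, the blind forecast that the methylsulfonyl member would have the lower barrier holds: the barrier in electronic energy above the separated molecules at ωB97M-V/def2-TZVP//B3LYP-D3(BJ)/def2-SVP in the gas phase for the cyanomethyl member, 15.7 kcal/mol, is higher than that for the methylsulfonyl member, 14.0 kcal/mol. The blind forecast of 2.0 kcal/mol for the gap by which the methylsulfonyl member would lie below the other, both barriers taken in electronic energy above the separated molecules at ωB97M-V/def2-TZVP//B3LYP-D3(BJ)/def2-SVP in the gas phase, came out 0.3 kcal/mol too large, which counts as a hit. Across the pair, the calculation finds that the barrier in electronic energy above the separated molecules at ωB97M-V/def2-TZVP//B3LYP-D3(BJ)/def2-SVP in the gas phase of the methylsulfonyl member lies 1.7 kcal/mol below that of the cyanomethyl member.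

Now look inside each transition state. Bond orders are Wiberg bond orders in the IAO basis, at B3LYP-D3(BJ)/def2-SVP. The group was changed on N4. The bond to ask about next is N4-C2, then N7-C9 at the terminal nitrogen. The two members are about the same in the mean share of their change in bond order that the two forming bonds have made, the share of its change in bond order that N4-C2 has made and the share of its change in bond order that N7-C9 has made, all at the transition state. In the optimised structures, the transition state is early in both members.

How evenly do the two bonds change? Computed for the pair, the synchronicity at the transition state of the methylsulfonyl member, 0.85, is smaller than that at the transition state of the cyanomethyl member, 0.91.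

And where does the step end? For the finished rings, the calculation has it that the reaction energy in electronic energy between the separate, relaxed molecules of the two sides at ωB97M-V/def2-TZVP//B3LYP-D3(BJ)/def2-SVP in the gas phase for the methylsulfonyl member, -71.0 kcal/mol, is higher than that for the cyanomethyl member, -78.2 kcal/mol.

Lastly, the calculation adds that the barrier in electronic energy above the separated molecules at B3LYP-D3(BJ)/def2-SVP in the gas phase for the methylsulfonyl member, 5.5 kcal/mol, is lower than that for the cyanomethyl member, 8.7 kcal/mol.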